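The bonds to settle across `CC(=O)OCC[C:9]#[CH:1].C1CO[BH:4]O1>>CC(=O)OCC/[CH:9]=[CH:1]/[B:4]1OCCO1` are C1-B4 and C9-H4, which form, and B4-H4, which breaks. The step drawn here, read from left to right, is a hydroboration of an alkyne by a free monomeric borane, boron and hydrogen adding to one side over four centres. Partner A is `[CH:1]#[C:9]CCOC(C)=O`, which bears C1 and C9, and partner B is `[BH:4]1OCCO1`, which bears H4 and B4. Let us read the drawing slowly. C1 is the alkyne end that carries one hydrogen, C9 carries the chain with the ester group at its other end, and B4 holds H4 and two ring oxygens. H4 has to leave B4 for C9 while B4 attaches at C1, so all four atoms are in play in the same step. That leaves us several open questions. How far has each bond travelled at the saddle point, which partner gives electrons, how high is the climb, and what does it cost to bend each partner into shape?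

We begin with the path itself: the path runs in one stage. The optimised structure at the saddle point has 1.74 Å for C1-B4 and 1.70 Å for C9-H4 and 1.27 Å for B4-H4 at the transition state. For scale, we put on the board B4-H4 at 1.20 Å at the reactant end of the path, C1-B4 at 1.55 Å at the product end of the path and C9-H4 at 1.10 Å. What is moving at the top? We find a single imaginary frequency of 678i cm-1, and C9-H4 makes up 84% of the stretching of the three forming and breaking bonds in the imaginary mode.

Now, how far has each bond come? The charges are IAO charges and the bond orders are of Wiberg's kind, in the IAO basis, at B3LYP-D3(BJ)/def2-SVP. C1-B4 has made 56% of its change in bond order at the transition state, while C9-H4 has made 18% of its change in bond order, and B4-H4 has made 30% of its change in bond order. Which of the two new bonds has come further? At the transition state, C1-B4 is further along than C9-H4. And where between reactant and product are we? The saddle point is early.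

Which way has the charge gone? Partner A has given up 0.22 e of charge at the transition state, and partner B has taken up 0.22 e of charge at the transition state.

How high is the climb, then? Energies are given in electronic energy at ωB97M-V/def2-TZVP//B3LYP-D3(BJ)/def2-SVP in the gas phase and a barrier is counted from the separated molecules, unless something else is named. The calculation gives a barrier of 32.9 kcal/mol at ωB97M-V/def2-TZVP//B3LYP-D3(BJ)/def2-SVP in the gas phase, in electronic energy, above the separated molecules. What does the bending cost, and what do the partners get back? The 11.4 kcal/mol of electronic energy to distort partner A, the 28.0 kcal/mol of electronic energy to distort partner B and the electronic interaction energy of -9.8 kcal/mol between them add up to the barrier of 29.6 kcal/mol in electronic energy above the separated molecules at B3LYP-D3(BJ)/def2-SVP in the gas phase.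

Where does the step end? Computed from the two sides, it closes with a reaction energy of -48.9 kcal/mol at ωB97M-V/def2-TZVP//B3LYP-D3(BJ)/def2-SVP in the gas phase, in electronic energy, between the separate, relaxed molecules of the two sides.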